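Here is the step as drawn: `n1(c(CO/N=C\c2c(nn(c2Oc2ccc(cc2)Br)C)C)[c:3](c(n1)-c1ccc(Cl)cc1)[Cl:4])C.c1ccc[c:8](c1)[O-:9]>>c1cc(Cl)ccc1-c1[c:3]([O:9][c:8]2ccccc2)c(CO/N=C\c2c(n(C)nc2C)Oc2ccc(cc2)Br)n(C)n1.[Cl-:4]`. C3 is a carbon of a pyrazole ring and carries Cl4. One ring neighbour of C3 bears the methylene group of the oxime ether arm, and the other bears a chlorophenyl ring. The phenoxide brings O9, which carries the negative charge and sits on C8 of an otherwise unsubstituted benzene ring. The drawing shows an attack by an anionic nucleophile at a halogen-bearing aromatic carbon. Comparing the two sides, C3-O9 is a new bond, C3-Cl4 is lost, and Cl4 appears as chloride.

How high is the saddle point between those two sides? Is that a single figure, or does it change with the kind of energy and with the place where the count begins?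

For the figures, the zero is the separated molecules, in gas-phase electronic energy, except where stated. Both geometries and energies were obtained with OrbMol v2, a neural network potential. On that footing the step has a barrier that comes to 6.2 kcal/mol above the isolated molecules, in electronic energy. The barrier belongs to a single starting conformer.

Free energy is the next kind on hand, with the soft vibrations treated after Grimme. That treatment counts each vibration as something between an oscillator and a free rotor, the softer the vibration the closer to the rotor. The same saddle point now carries a barrier that comes to 20.0 kcal/mol above the separated molecules, in free energy (Grimme's treatment of low modes, 298 K, 1 atm). On the scale of free energy, the barrier counted from the separated molecules lies 13.8 kcal/mol higher than in electronic energy.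

Where does the count begin, though: with the two molecules apart, or with the two partners sitting against each other? The second choice gives the step a barrier that comes to 32.3 kcal/mol above the complex of the two partners, in electronic energy. Counting from the two partners' complex instead of the isolated molecules puts 26.1 kcal/mol on the electronic barrier. The free-energy counterpart is a barrier that comes to 32.0 kcal/mol above the complex of both partners, in free energy.

This step has a reaction energy that comes to -12.1 kcal/mol from the first minimum to the last, the products staying together as one complex (a count from the complex of the reactants, not from the separated molecules), in electronic energy. The potential aims to copy ωB97M-V in def2-TZVPD. A shift fitted to DFT on related steps lowered the energy of the saddle point by three tenths of a kcal/mol.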